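In `C/[N:5]=[C:6](\c1ccc(Br)cc1)[O:8][c:3]1ccccc1>>C[N:5]([C:6](c1ccc(Br)cc1)=[O:8])[c:3]1ccccc1`, the bond C3-N5 has to be made and the bond C3-O8 has to be broken. The step drawn here, read from left to right, is a Chapman rearrangement.

What is the starting molecule? It is `C/[N:5]=[C:6](/[O:8][c:3]1ccccc1)c1ccc(Br)cc1`, an aryl imidate. The carbon C6 carries three partners: N5 through a double bond, O8 through a single bond, and a phenyl ring with bromine para to C6.

What sits at the other reacting atoms? N5 bears a methyl group and has no bond to any ring. O8 links C6 to C3, and C3 is one carbon of a phenyl ring with no substituent. The molecule therefore holds two rings, and the one bearing bromine is not the one attached to O8.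

Does anything enter or leave? Nothing does. Reactant and product hold the same atoms, so the step is an isomerisation of one molecule.

Which atoms change partners? C3 gives up O8 and takes N5, so the unsubstituted phenyl ring passes from oxygen to nitrogen. C3-N5 forms and C3-O8 breaks. The two remaining changes lie in the atoms between them: C6-N5 drops to a single bond, and O8-C6 rises to a double bond. The methyl group stays on N5, and the bromine-bearing ring stays on C6.

What is new in the product? `C[N:5]([C:6](=[O:8])c1ccc(Br)cc1)[c:3]1ccccc1` is an amide, with a carbonyl group at C6. N5 now bears three single bonds, to the methyl group, to C6 and to C3, and O8 is bonded to C6 alone.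

Barriers from the reactant at its lowest located minimum, in electronic energy, in the gas phase, on geometries optimised at B3LYP-D3(BJ)/def2-SVP. This step's barrier reads 39.7 kcal/mol at B3LYP-D3(BJ)/def2-SVP and 39.7 kcal/mol at B3LYP-D3(BJ)/def2-TZVP, a move by 0.0 kcal/mol. That move has a median of -0.5 kcal/mol in its class (117 steps computed alike) and runs from -1.8 kcal/mol to +0.1 kcal/mol in eight of ten: this step lies inside that span. A small median move, -0.5 kcal/mol: what counts on a next step of this class computed alike is the allowance, 1.3 kcal/mol around the barrier at B3LYP-D3(BJ)/def2-SVP with the median added: it held in eight of ten or more of these steps. For this step too the sum came within the allowance: 39.2 kcal/mol, 0.5 kcal/mol from its barrier at B3LYP-D3(BJ)/def2-TZVP; with nothing added the two barriers lie 0.0 kcal/mol apart; this step is itself among the 117 steps counted.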